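`C1(CC[N:4](CC1)C[C@H]1OC(C(CC)(CC)C1)=O)c1ccccc1.[CH3:2][Br:9]`

What sits on the reacting atoms? The substrate is built on a six-membered ring with one nitrogen, and a phenyl group stands on the ring carbon three bonds away from that nitrogen. A methylene group joins the nitrogen to a five-membered lactone ring, which carries two ethyl groups next to its carbonyl carbon. That nitrogen is N4, bonded to three carbons, and C2 of the bromomethane bears three hydrogens and Br9. The reaction as drawn is `C1(CC[N:4](CC1)C[C@H]1OC(C(CC)(CC)C1)=O)c1ccccc1.[CH3:2][Br:9]>>CCC1(CC)C[C@@H](C[N@+:4]2([CH3:2])CC[C@H](c3ccccc3)CC2)OC1=O.[Br-:9]`.

In kind, the step is a substitution of halide by a tertiary amine.

Which bonds change? N4-C2 forms and C2-Br9 breaks. In the product N4 carries a positive charge and Br9 stands apart as bromide.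

What might one expect from the structures? The forecaster reasoned that the lone pair of N4 would attack C2 from the back. It reasoned that a trialkylamine was a strong nucleophile. The forecaster thought that bromide was a good leaving group. It reasoned that methyl was the least hindered electrophile. The forecaster pictured two neutral partners becoming an ion pair. It expected a fairly late transition state with ion-pair character. It expected a barrier close to that of simple tertiary amines. The forecaster expected the carbon-bromine bond to be stretched substantially at the saddle point. It expected the forming N4-C2 bond to stay clearly longer than in the product.

What does the saddle point look like? The optimised structure shows lengths of 1.96 Å for N4-C2 and 2.47 Å for C2-Br9 in the transition structure. The guess of 2.07 Å for N4-C2 was 0.11 Å too long. On the breaking bond, the guess of 2.47 Å for C2-Br9 proved right to the printed digit. Beside these stand C2-Br9 measuring 1.94 Å at the reactant end and N4-C2 measuring 1.50 Å at the product end.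

Charges and Wiberg bond orders are from GFN2-xTB. What do the two bonds carry at the saddle point? The computed structure has N4-C2 with a bond order of 0.38 in the transition structure and C2-Br9 with a bond order of 0.55.

What is the barrier? The neural network potential OrbMol v2 yielded both energies and geometries. The measure is gas-phase electronic energy, from the complex of both partners, except where stated. The climb comes out as a barrier of 26.7 kcal/mol. The blind guess of 19.0 kcal/mol for the barrier ended up 7.7 kcal/mol too low. The path began from a single initial conformer. The potential imitates ωB97M-V/def2-TZVPD.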